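The bonds to be made and broken can be read from the labelled reaction `C/[C:8](C1CC1)=[S+:2]\[O-:6].C[C:5]#[C:4]Br>>C[C@@:8]1(C2CC2)[S:2][O:6][C:4](Br)=[C:5]1C`. Two new bonds form, C8-C5 and O6-C4, and each joins an atom of one molecule to an atom of the other. The left-hand species is the sulfine `C/[C:8](C1CC1)=[S+:2]\[O-:6]`, and the right-hand species is the alkyne `C[C:5]#[C:4]Br`. The product is `CC1=C(Br)OS[C@@]1(C)C1CC1`. As drawn, from left to right, this step is a 1,3-dipolar cycloaddition of a sulfine (a thiocarbonyl oxide) to an alkyne.

In the sulfine, C8 is doubly bonded to S2, and S2 is singly bonded to O6. The drawing places a positive formal charge on S2 and a negative formal charge on O6. C8 also carries a methyl group and a cyclopropyl group. In the alkyne, C5 and C4 are joined by a triple bond. C5 carries a methyl group and C4 carries a bromine atom. None of these five atoms bears a hydrogen.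

The labels pair C8 with C5 and O6 with C4. As the new bonds form, C8-S2 drops to a single bond and C5-C4 drops to a double bond. S2-O6 is drawn as a single bond on both sides of the arrow. Each pair of atoms bonded in the reactants is still bonded in the product, so none of the bonds on this list breaks.

The product is a neutral five-membered ring, and its ring runs C8, S2, O6, C4, C5 and back to C8. The formal charges of the sulfine are absent from its drawing. C8 is now a stereocentre, bonded to S2, C5, the methyl group and the cyclopropyl group. The bromine atom stays on C4, which now has O6 as a neighbour. The methyl group stays on C5, which now has C8 as a neighbour. The three-membered ring of the cyclopropyl group is drawn intact on both sides.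

At the saddle point, the reacting atoms C8, S2, O6, C4 and C5 form a ring of five atoms.

Energies are electronic, at B3LYP-D3(BJ)/def2-SVP in the gas phase, counted from the complex of the two partners; how far a bond has come means the share made of its change in Wiberg bond order between the path's two ends. 22.2 kcal/mol up to the saddle point, -55.5 kcal/mol from end to end of the path. At the saddle point C8-C5 measures 2.34 Å (bond order 0.28) and O6-C4 measures 2.12 Å (bond order 0.29). There the two forming bonds have come 28% of their way on the mean; in its class, 405 steps computed alike, the median is 30% and eight of ten lie between 28% and 31%: this step lies at the lower edge of that span, within a point of its end. Up to a reaction energy of -57.5 kcal/mol, their median, these steps make up the more downhill half, with saddle points at a median of 29%; the other half at 30%: within a point of each other: in this class the two halves do not part; this step is of the less downhill half. Its class beside two others computed alike, in the order of their median reaction energies; each gives that median and the median of how far the bonds have come at the saddle points: this step's class, 405 steps: -57.5 kcal/mol, 30%; a [2+2] cycloaddition of two ketenes to a 4-alkylidene beta-lactone (the diketene type), 251 steps: -30.8 kcal/mol, 33%; a loss of carbon monoxide from a pyrrole-2,3-dione to an imidoylketene, 49 steps: +39.7 kcal/mol, 75%. Within 2 points of the median of this step's class: there lie eight of ten or more of its steps, and so much a next step of the class has to allow for. A basis as small as def2-SVP describes oxidised sulfur poorly. On the same geometries the more reliable ωB97M-V/def2-TZVP gives this step a barrier of 30.1 kcal/mol and a reaction energy of -47.8 kcal/mol. At ωB97M-V/def2-TZVP the median reaction energy for this step's class would be about -50 kcal/mol in place of -57.5 kcal/mol. At ωB97M-V/def2-TZVP the median reaction energy for the loss of carbon monoxide from a pyrrole-2,3-dione to an imidoylketene would be about +31 kcal/mol in place of +39.7 kcal/mol.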